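What can be read off the drawing, with no calculation at hand? The step as drawn is `C[N:2]=[N+:9]=[N-:3].CC(C)OC[C:1]#[CH:4]>>CC(C)OC[c:1]1[n:2](C)[n:9][n:3][cH:4]1`. Start with the neighbours of the reacting atoms. In the azide, N2 carries a methyl group, N9 carries the formal positive charge and N3 the formal negative charge. In the alkyne, C4 carries one hydrogen, and C1 carries a methylene group whose carbon is joined to an ether oxygen, with an isopropyl group beyond that oxygen. Two bonds form in the drawing: N2-C1 and N3-C4. Which nitrogen goes to which carbon? The product answers that: N2, with its methyl group, is bonded to C1, the carbon with the ether side chain, and N3 is bonded to C4, the carbon with the hydrogen.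

The step drawn here, read from left to right, is a 1,3-dipolar cycloaddition of an azide to an alkyne.

What has to be known before any energy can be trusted as a description of this step? To begin with, where the structures come from. The saddle point and the minima on both sides were optimised at B3LYP-D3(BJ)/def2-SVP, and at the saddle point the reacting atoms form a ring of five atoms. Every other level here is a single point on those geometries. That leaves open questions. How much of a barrier belongs to the level that produced it? What does a new functional do on the same basis set, and what does a new basis set do with the same functional? The setting, unless another is named: electronic energy, B3LYP-D3(BJ)/def2-SVP, the gas phase, with a barrier measured from the separated molecules.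

Take the shifts one at a time, beginning with the level whose name stands closest to the geometry's own: from B3LYP-D3(BJ)/def2-SVP to B3LYP/def2-SVP//B3LYP-D3(BJ)/def2-SVP the barrier, counted from the separated molecules, rises by 7.0 kcal/mol; both barriers are in electronic energy in the gas phase. What does another functional do on the same basis set? From B3LYP-D3(BJ)/def2-SVP to PBE0-D3(BJ)/def2-SVP//B3LYP-D3(BJ)/def2-SVP the barrier, counted from the separated molecules, moves by 0.3 kcal/mol: the two values count as about the same; both barriers are in electronic energy in the gas phase. Now keep that functional and turn to the other basis set: from B3LYP-D3(BJ)/def2-SVP to PBE0-D3(BJ)/def2-TZVP//B3LYP-D3(BJ)/def2-SVP the barrier, counted from the separated molecules, rises by 4.2 kcal/mol; both barriers are in electronic energy in the gas phase. Two further functionals remain to be checked on that basis set. For the first of them, from B3LYP-D3(BJ)/def2-SVP to M06-2X/def2-TZVP//B3LYP-D3(BJ)/def2-SVP the barrier, counted from the separated molecules, rises by 8.8 kcal/mol; both barriers are in electronic energy in the gas phase. For the second, from B3LYP-D3(BJ)/def2-SVP to ωB97X-D/def2-TZVP//B3LYP-D3(BJ)/def2-SVP the barrier, counted from the separated molecules, rises by 8.8 kcal/mol; both barriers are in electronic energy in the gas phase.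

A shift is a difference, and a sceptic also wants to see the barriers themselves, so they come next in the same order. The starting point is a barrier of 10.3 kcal/mol in electronic energy above the separated molecules at B3LYP-D3(BJ)/def2-SVP in the gas phase. Next in line comes a barrier of 17.3 kcal/mol in electronic energy above the separated molecules at B3LYP/def2-SVP//B3LYP-D3(BJ)/def2-SVP in the gas phase. Then comes a barrier of 10.0 kcal/mol in electronic energy above the separated molecules at PBE0-D3(BJ)/def2-SVP//B3LYP-D3(BJ)/def2-SVP in the gas phase, and the other basis set brings a barrier of 14.5 kcal/mol in electronic energy above the separated molecules at PBE0-D3(BJ)/def2-TZVP//B3LYP-D3(BJ)/def2-SVP in the gas phase. The remaining two are a barrier of 19.1 kcal/mol in electronic energy above the separated molecules at M06-2X/def2-TZVP//B3LYP-D3(BJ)/def2-SVP in the gas phase and a barrier of 19.1 kcal/mol in electronic energy above the separated molecules at ωB97X-D/def2-TZVP//B3LYP-D3(BJ)/def2-SVP in the gas phase.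

One question is still open: what lies between the two ends of the path, the azide and alkyne on one side and the product on the other? The same order of levels serves again. The calculation starts from a reaction energy that comes to -78.5 kcal/mol in electronic energy between the separate, relaxed molecules of the two sides at B3LYP-D3(BJ)/def2-SVP in the gas phase. Next stands a reaction energy that comes to -72.1 kcal/mol in electronic energy between the separate, relaxed molecules of the two sides at B3LYP/def2-SVP//B3LYP-D3(BJ)/def2-SVP in the gas phase. Then comes a reaction energy that comes to -87.9 kcal/mol in electronic energy between the separate, relaxed molecules of the two sides at PBE0-D3(BJ)/def2-SVP//B3LYP-D3(BJ)/def2-SVP in the gas phase, followed by a reaction energy that comes to -80.8 kcal/mol in electronic energy between the separate, relaxed molecules of the two sides at PBE0-D3(BJ)/def2-TZVP//B3LYP-D3(BJ)/def2-SVP in the gas phase. The series closes with a reaction energy that comes to -74.6 kcal/mol in electronic energy between the separate, relaxed molecules of the two sides at M06-2X/def2-TZVP//B3LYP-D3(BJ)/def2-SVP in the gas phase and a reaction energy that comes to -76.9 kcal/mol in electronic energy between the separate, relaxed molecules of the two sides at ωB97X-D/def2-TZVP//B3LYP-D3(BJ)/def2-SVP in the gas phase.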